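Which bonds does this step make and unmake, between which labelled atoms, and what sits at those atoms? A methoxy group sits on each inner carbon of the diene `CO[C:8](=[CH2:6])[C:3](OC)=[CH2:9]`, one on C8 and one on C3, and each of these carbons carries a terminal methylene carbon, C6 on C8 and C9 on C3. The thiocarbonyl compound `CC[CH:7]=[S:1]` is an open chain whose carbon C7 bears an ethyl group and one hydrogen and is double-bonded to the sulfur S1. The product side is one molecule, `CC[C@@H:7]1[CH2:6][C:8](OC)=[C:3](OC)[CH2:9][S:1]1`. As drawn, from left to right, this step is a hetero-Diels-Alder reaction of a diene with a thiocarbonyl compound.

The product is a six-membered ring of five carbons and one sulfur. Two bonds are new on the product side: C6-C7 forms between a methylene end of the diene and the thiocarbonyl carbon, and C9-S1 forms between the other methylene end and the sulfur. No bond between two atoms breaks outright; what is gone is the double character of three bonds. C6-C8 drops to a single bond, C3-C9 drops to a single bond, and C7-S1 drops to a single bond. C8-C3, drawn single in the diene, rises to a double bond. C7 is a stereocentre in the product as drawn, with four different neighbours: S1, C6, the ethyl group and one hydrogen.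

All energies are electronic energies in the gas phase; the two levels differ in how the energy is computed, not in the structures: the geometries are those of B3LYP-D3(BJ)/def2-SVP; a reaction energy is the difference between the separate, relaxed molecules of the two sides. At M06-2X/def2-TZVP this step's reaction energy is -31.2 kcal/mol; at ωB97M-V/def2-TZVP it is -33.0 kcal/mol, a shift of -1.8 kcal/mol. In this class, with 160 steps counted, shifts run from -4.3 kcal/mol to -1.4 kcal/mol in eight cases of ten, with a median of -2.8 kcal/mol; this step is among those counted and lies inside that span. With a further step of this class in hand, take 2.8 kcal/mol off the value at M06-2X/def2-TZVP, and the result estimates that step's reaction energy at ωB97M-V/def2-TZVP, allowing 1.5 kcal/mol, as far as that span reaches from the median; the margin tells how well the one level can stand in for the other in this class, not how accurate either is; the margin, 1.5 kcal/mol, is more than half of the median's 2.8 kcal/mol: the rule tells which way the reaction energy shifts rather than by how much. For this step the rule yields -31.2 kcal/mol less 2.8 kcal/mol, that is -34.0 kcal/mol; at ωB97M-V/def2-TZVP the calculation gives -33.0 kcal/mol; the two values lie 1.0 kcal/mol apart, inside the margin; the rule aside, 1.8 kcal/mol separates the value at M06-2X/def2-TZVP from the value at ωB97M-V/def2-TZVP.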